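Problem. For the step `NC(=O)[C:9]1([CH3:7])O[CH:5]1O.[CH2:8]=[CH2:2]>>NC(=O)[C:9](O[CH:5](O)[CH2:2][CH3:8])=[CH2:7]`, how high is the barrier, and which of the two bonds to the moving hydrogen, C7-H7 or C8-H7, has come further at the transition state? The convention of the answer: the level is B3LYP-D3/TZVP in the gas phase and the energies are given in electronic energy, unless something else is named; a barrier is counted from the separate reactants, each as the data set optimised it on its own. The energies are the RGD1 data set's own, at B3LYP-D3/TZVP; the set assigned the saddle point to this reaction with a trained classifier and reports no path followed from it at a DFT level; bond orders and charges are ours, at B3LYP-D3(BJ)/def2-SVP on the data set's geometries.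

Solution. Read the structures. The reactant `[CH3:7][C:9]1(C(N)=O)O[CH:5]1O` is a three-membered ring of C9, C5 and an oxygen atom. C9 carries the amide group and the methyl group, whose carbon is C7 and one of whose hydrogens is H7. C5 carries a hydroxyl group. The second reactant is `[CH2:8]=[CH2:2]`, with carbons C2 and C8. In the product `[CH2:7]=[C:9](O[CH:5](O)[CH2:2][CH3:8])C(N)=O` the ring is gone, while the oxygen atom joins C9 and C5 as it did in the reactant.

Which bonds change? C8-H7 forms and C5-C2 forms. C7-H7 breaks and C5-C9 breaks. C9-C7 rises to a double bond, and C2-C8 drops to a single bond. The atoms H7, C7, C9, C5, C2 and C8 make up a ring of six atoms at the transition state, so the hydrogen is handed over inside the same ring in which the carbon-carbon bonds change.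

How high is the barrier? The forecaster reasoned that the unsubstituted alkene would be a poor acceptor, which it thought would leave the transfer with no help from charge. It reasoned that the ring bond would be weak and would help by breaking, but that it would give up electron density less willingly than a true double bond. In the forecaster's view the amide group and the ring oxygen should each help only slightly. The forecaster concluded that the barrier should lie above that of a cycloaddition between activated partners and below that of an unassisted hydrogen transfer between saturated fragments.

The calculation gives a 61.0 kcal/mol barrier in electronic energy at B3LYP-D3/TZVP in the gas phase (above the separate reactants, each as the data set optimised it on its own). On the barrier: the blind forecast of 38.0 kcal/mol for the barrier in electronic energy at B3LYP-D3/TZVP in the gas phase (above the separate reactants, each as the data set optimised it on its own) lies 23.0 kcal/mol under the calculated value. For the two sides the calculation gives a reaction energy in electronic energy at B3LYP-D3/TZVP in the gas phase (between the molecules of the two sides, each as the data set optimised it on its own) that comes to -31.6 kcal/mol. The back reaction meets a reverse barrier of 92.6 kcal/mol in electronic energy at B3LYP-D3/TZVP in the gas phase (above the product as the data set optimised it on its own).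

Where is the hydrogen at the saddle point? The forecaster expected a fairly symmetric transfer. It reasoned that the breaking bond to the methyl carbon would be stretched slightly beyond the forming bond to the alkene carbon, since it thought the opening of the ring bond would let the saddle point come before the hydrogen had moved over.

The calculated geometry has C8-H7 at 1.32 Å at the transition state and C7-H7 at 1.43 Å. On the forming bond: the forecast of 1.36 Å for C8-H7 is 0.04 Å longer than the calculated value and counts as a hit. On the breaking bond: the forecast of 1.38 Å for C7-H7 is 0.05 Å shorter than the calculated value and counts as a hit. The two carbon-carbon distances of the ring come out as C5-C2 at 2.21 Å and C5-C9 at 1.84 Å.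

How far has each bond to hydrogen changed? A measure is needed: bond orders are Wiberg bond orders in the IAO basis and charges are IAO charges, at B3LYP-D3(BJ)/def2-SVP on the data set's geometries. The calculation gives C8-H7 with a bond order of 0.51 at the transition state and C7-H7 with a bond order of 0.41. As shares of the change: C8-H7 has made 53% of its change in bond order, and C7-H7 has made 58% of its change in bond order. On the two bonds to H7: at the transition state, C7-H7 and C8-H7 are about equally far along. For the ring of six as a whole, the four forming and breaking bonds have made 51% of their change in bond order on average at the transition state, and the transition state is central.

The answer: a barrier of 61.0 kcal/mol in electronic energy at B3LYP-D3/TZVP in the gas phase (above the separate reactants, each as the data set optimised it on its own); C7-H7 and C8-H7 equally far along at the transition state.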